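In the step as drawn, `C[CH3:3].C[N:9](C)[C:1](=O)O>>C[NH:9]C.C[CH2:3][C:1](=O)O`, a methyl group sits on the reacting carbon C3, two methyl groups sit on the reacting nitrogen N9, and a carbonyl oxygen and a hydroxyl group sit on the reacting carbon C1. A carbon-carbon bond forms, a hydrogen-nitrogen bond forms, a carbon-hydrogen bond breaks and a carbon-nitrogen bond breaks: this step and the other members of its class, steps that start from two molecules, taken from a public data set and computed anew, share this pattern of bonds. The sorting looks at the changing bonds and at which of them share an atom, at nothing beyond in the molecules; the members hold up to 10 non-hydrogen atoms. One reactant is ethane, and its labelled carbon C3 carries H3 as one of three hydrogens. The other reactant is dimethylcarbamic acid, in which C1 is the carboxyl carbon and N9 the nitrogen attached to it. Both molecules are drawn neutral, with a formal charge on none of their atoms. C3-H3 breaks in ethane and N9-C1 breaks in the acid, one bond from each reactant. Each new bond links an atom of ethane to an atom of the acid: C1-C3 forms between the two carbons, and N9-H3 forms between the nitrogen and the hydrogen. At the saddle point the reacting atoms C3, H3, N9 and C1 form a ring of four atoms. The products are dimethylamine, whose N9 now bears the former H3 in place of C1, and propanoic acid, whose C1 now bears an ethyl group through C3 in place of the nitrogen. On geometries from B3LYP-D3(BJ)/def2-SVP throughout: electronic energies in the gas phase, with barriers from the separated molecules. -6.4 kcal/mol: by so much this step's barrier moves from B3LYP/def2-SVP, 85.6 kcal/mol, to B3LYP-D3(BJ)/def2-SVP, 79.2 kcal/mol. Of its class 130 steps are computed alike: for them that move has a median of -6.1 kcal/mol, and eight of ten lie between -7.7 kcal/mol and -4.8 kcal/mol: this step lies inside that span. What carries over to a next step computed alike is the barrier at B3LYP/def2-SVP plus the class's median, with an allowance of 1.6 kcal/mol, as an estimate of the barrier at B3LYP-D3(BJ)/def2-SVP: of the steps counted, eight of ten or more bear that out. With nothing added this step's barriers at B3LYP/def2-SVP and at B3LYP-D3(BJ)/def2-SVP lie 6.4 kcal/mol apart; with the median added the sum reads 79.5 kcal/mol and misses by 0.3 kcal/mol: within the allowance. This step is one of the 130 steps counted.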